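`CC(=O)[C:2]([CH:8]=[CH2:3])=[CH2:6].FC[CH:4]=[O:7]`

Question: what does it do to the barrier and to the transition state when the group on C2 of the diene is acetyl in one reaction and bromo in the other?

Both reactions keep the same partner and the same reacting atoms. The aldehyde `O=CCF` meets a diene with four carbons in a row, C6, C2, C8 and C3, as drawn for the acetyl member, `CC(=O)[C:2]([CH:8]=[CH2:3])=[CH2:6].FC[CH:4]=[O:7]>>CC(=O)[C:2]1=[CH:8][CH2:3][C@@H:4](CF)[O:7][CH2:6]1`, and for the bromo member, `Br[C:2]([CH:8]=[CH2:3])=[CH2:6].FC[CH:4]=[O:7]>>FC[C@H:4]1[CH2:3][CH:8]=[C:2](Br)[CH2:6][O:7]1`. In each, two bonds form: C3-C4 joins one diene end to the carbonyl carbon, and C6-O7 joins the other diene end to the carbonyl oxygen. C4-O7 drops to a single bond, C2-C6 and C3-C8 drop to single bonds, and C8-C2 rises to a double bond. The product in each case is a ring of six atoms that holds O7.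

The one change sits on C2. That atom gains neither new bond; it is bonded directly to C6, an end of C6-O7, and it lies two bonds from C3, an end of C3-C4. Four questions are open. How high is the barrier in each member? How far has each new bond come at the transition state? How evenly do the two change? Where does the step end?

Energies enter here, and unless something else is named, barriers are counted from the separated molecules and given in electronic energy, in the gas phase, at ωB97M-V/def2-TZVP//B3LYP-D3(BJ)/def2-SVP. From the bromo member to the acetyl member the barrier in electronic energy above the separated molecules at ωB97M-V/def2-TZVP//B3LYP-D3(BJ)/def2-SVP in the gas phase goes down by 6.2 kcal/mol, from 23.3 kcal/mol to 17.1 kcal/mol.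

Each transition state has a ring of six reacting atoms and is endo. The bond orders are of Wiberg's kind, in the IAO basis, at B3LYP-D3(BJ)/def2-SVP. The bond beside the varied group is C6-O7, and the one to ask about then is C3-C4. At these two bonds, the two members are about the same in the mean share of their change in bond order that the two forming bonds have made, the share of its change in bond order that C3-C4 has made and the share of its change in bond order that C6-O7 has made, all at the transition state. Along the path, the transition state is central in both members. As for evenness, the acetyl member shows a synchronicity of 0.94 at the transition state of the acetyl member, and the bromo member shows a synchronicity of 0.89 at the transition state of the bromo member.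

The step ends at `CC(=O)C1=CC[C@@H](CF)OC1` for the acetyl member and at `FC[C@H]1CC=C(Br)CO1` for the bromo member. For that end point, the reaction energy in electronic energy between the separate, relaxed molecules of the two sides at ωB97M-V/def2-TZVP//B3LYP-D3(BJ)/def2-SVP in the gas phase for the bromo member, -30.9 kcal/mol, is higher than that for the acetyl member, -35.1 kcal/mol.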